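`C[C:2]#[N+:8][C-:6](C1OCCO1)[CH:5]=[C:9](C)[CH3:1]`

H1-C2 has to form and H1-C1 has to break. Those are the two bonds I start from, and everything else I read off the drawing. I write the step out: `C[C:2]#[N+:8][C-:6](C1OCCO1)[CH:5]=[C:9](C)[CH3:1]>>C/[CH:2]=[N:8]/[C:6](C1OCCO1)=[CH:5]\[C:9](C)=[CH2:1]`. As drawn, from left to right, this step is a [1,6] shift of hydrogen from a methyl group, cis to the dipole on the far carbon of the vinyl group, to the nitrile carbon of a C-vinyl nitrile ylide, giving a 2-azatriene.

Now the left side, atom by atom. C1 is a methyl carbon on C9. C9 carries a second methyl group and is double-bonded to C5. C5 holds one hydrogen and is joined to C6. C6 bears a five-membered ring with two oxygens and is joined to N8. N8 is triple-bonded to C2, the nitrile carbon, and C2 bears a methyl group of its own. The formal charges are plus on N8 and minus on C6.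

I count along the chain: C1, C9, C5, C6, N8, C2. C1 is atom one and C2 is atom six. H1 goes from one end of that chain to the other.

Now the right side. C2 holds the former H1 and a methyl group, and it is double-bonded to N8. N8 is single-bonded to C6. C1 is a methylene end. C1-C9 rises to a double bond. C9-C5 drops to a single bond. C5-C6 rises to a double bond. The formal charges are gone, and the ring on C6 is untouched.

I take that as settled for the drawing. What remains is the energy and the path, and for those I fix two conventions. Unless the sentence names something else, read every energy as electronic energy at B3LYP-D3(BJ)/def2-SVP in the gas phase and every barrier as measured from the minimum at the reactant end of the path. By bond order is meant the Wiberg bond order in the IAO basis, by charge the IAO charge.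

H1 is the atom I watch, between C1 and C2. 49% into the stretch of the path in which the bonds change, the electronic energy at B3LYP-D3(BJ)/def2-SVP in the gas phase stands at 11.7 kcal/mol above the minimum at the reactant end of the path; H1-C2 is 1.59 Å long (bond order 0.23), H1-C1 is 1.18 Å long (0.71).

Where does the transition state lie? 58% of the stretch of the path in which the bonds change lies before the transition state. And by bond order, where does it stand? The two forming and breaking bonds have made 44% of their change in bond order at the transition state, on average: by that measure (under 40% early, over 60% late) it is central; where it lies on the way, in per cent of the stretch, is another measure.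

How high is the barrier? The calculation gives a barrier of 13.0 kcal/mol above the minimum at the reactant end of the path, in electronic energy at B3LYP-D3(BJ)/def2-SVP in the gas phase. Beside it stands a barrier of 15.6 kcal/mol above the minimum at the reactant end of the path, in electronic energy at ωB97M-V/def2-TZVP//B3LYP-D3(BJ)/def2-SVP in the gas phase. The path runs in one stage.

I go on with H1, C1 and C2. 98% into the stretch of the path in which the bonds change, the electronic energy at B3LYP-D3(BJ)/def2-SVP in the gas phase stands at 1.9 kcal/mol below the minimum at the reactant end of the path; H1-C2 is 1.10 Å long (bond order 0.87), H1-C1 is 2.01 Å long (0.05).

From the point at 98% of that stretch the energy has 18.8 kcal/mol yet to fall to the minimum at the product end of the path. The step comes out with a -20.7 kcal/mol reaction energy between the minima at the two ends of the path, in electronic energy at B3LYP-D3(BJ)/def2-SVP in the gas phase.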